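`[CH2:4]=[N+:5]=[N-:3].COC(=O)C[C:6]#[CH:9]>>COC(=O)C[C:6]1=[CH:9][N:3]=[N:5][CH2:4]1`

`c1ccc([CH:4]=[N+:5]=[N-:3])cc1.COC(=O)C[C:6]#[CH:9]>>COC(=O)C[C:6]1=[CH:9][N:3]=[N:5][C@H:4]1c1ccccc1`

One class holds both reactions shown: taken from left to right as drawn, either one is a 1,3-dipolar cycloaddition of a diazo compound to an alkyne.

The single change between the two structures lies on C4: one of the two hydrogens that C4 carries in the hydrogen member is a phenyl group in the phenyl member. On the left-hand side of each reaction stand two molecules. One is the diazo compound, a chain of C4, N5 and N3 with a positive formal charge on N5 and a negative one on N3. The other is the alkyne, whose triple bond joins C6 to C9; C9 bears a hydrogen, and C6 bears a methylene group linked to the methyl ester. On the right-hand side stands one molecule without formal charges, and it contains a ring of five atoms: C4, C6, C9, N3 and N5. This side has two bonds that the left-hand side lacks: C4-C6 forms and N3-C9 forms, and these close the ring. No bond is gone outright. C4-N5, double on the left-hand side, is single on the right-hand side; C6-C9, triple on the left-hand side, is double on the right-hand side. Both reactions share these changes. The changed group stands directly on C4 on each side, an atom whose bonds change: on the left-hand side it is attached to the carbon end of the diazo chain, and on the right-hand side to the ring carbon joined to C6 and N5. In the phenyl member, C4 of the ring is drawn as a stereocentre.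

Either member's reaction energy is a difference between the separate, relaxed molecules of the two sides: right-hand side less left-hand side; the four numbers rest on the structures optimised at B3LYP-D3(BJ)/def2-SVP; the reaction energies compared are electronic ones, for the gas phase; lower means further towards the negative; at 1.0 kcal/mol or less apart, two reaction energies are too close to call.

At B3LYP-D3(BJ)/def2-SVP the hydrogen member shows a reaction energy of -56.9 kcal/mol, the phenyl member one of -53.8 kcal/mol: a difference of 3.1 kcal/mol, and the hydrogen member lies lower.

The hydrogen member has a reaction energy of -51.7 kcal/mol at B3LYP-D3(BJ)/def2-TZVP, the phenyl member one of -47.9 kcal/mol; the hydrogen member's reaction energy is the lower of the two, by 3.8 kcal/mol.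

Run the phenyl member's reaction forwards and the hydrogen member's backwards, on paper: the energy of that exchange is the phenyl member's reaction energy less the hydrogen member's.

As the level changes, the hydrogen member's reaction energy shifts by +5.2 kcal/mol, the phenyl member's by +5.9 kcal/mol: the difference goes from +3.1 kcal/mol to +3.8 kcal/mol, a change of 0.7 kcal/mol.

In this class, where 566 pairs of 491 reactions are counted, a reaction energy shifts by 5.3 kcal/mol in the median, a difference by 0.6 kcal/mol (sizes only); eight in ten differences change by 1.2 kcal/mol at most; a lower member is named at B3LYP-D3(BJ)/def2-SVP in 448 pairs; at B3LYP-D3(BJ)/def2-TZVP that member stays lower in 390, gives way in 3, and the call is too close in 55; this pair was itself counted for the class.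

If a further pair from the class is to be judged, estimate the difference at B3LYP-D3(BJ)/def2-TZVP by the one at B3LYP-D3(BJ)/def2-SVP; eight times out of ten the two lie within 1.2 kcal/mol; in 390 of the 448 ranked pairs the lower member stays the same; one reaction energy alone shifts by 5.3 kcal/mol in the median, at least double the 0.6 kcal/mol of a difference; the accuracy of either level is not what these counts test.

The rule, applied to this pair, misses by 0.7 kcal/mol, within the 1.2 kcal/mol allowed; and the hydrogen member keeps the lower reaction energy from B3LYP-D3(BJ)/def2-SVP to B3LYP-D3(BJ)/def2-TZVP.

How often such an estimate holds was counted on some computed cases of the class; for further cases it may hold less often.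

With the geometries unchanged, a better level, ωB97M-V/def2-TZVP, gives reaction energies of -58.3 kcal/mol for the hydrogen member and -56.4 kcal/mol for the phenyl member.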